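`F[B-:5](F)([CH2:1][CH:3]=[CH2:4])[N+:2](Cc1ccc(Br)cc1)=[CH2:8]`

This case can be read largely from the adduct as drawn. B5 carries two fluorine atoms, the methylene carbon C1 of an allyl group, and N2. Besides B5, N2 carries a bromobenzyl group and is doubly bonded to the methylene carbon C8. B5 bears a formal negative charge and N2 a formal positive charge. C1 is joined to C3, and C3 is doubly bonded to the terminal carbon C4. The step as drawn is `F[B-:5](F)([CH2:1][CH:3]=[CH2:4])[N+:2](Cc1ccc(Br)cc1)=[CH2:8]>>F[B:5](F)[N:2](Cc1ccc(Br)cc1)[CH2:8][CH2:4][CH:3]=[CH2:1]`.

As drawn, from left to right, this step is a transfer of the allyl group from boron to the imine carbon within the adduct of an allylborane with an imine, over a ring of six, giving an aminoborane.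

On the right-hand side, both formal charges are gone. N2 is joined by single bonds to B5, to C8 and to the benzylic carbon, while C1 stands as the terminal methylene of a carbon-carbon double bond. Comparing the two sides, C4-C8 forms and C1-B5 breaks. C3-C1 rises to a double bond, C4-C3 drops to a single bond, and N2-C8 drops to a single bond. B5-N2 is drawn single on both sides. Counting round from B5 through C1, C3, C4, C8 and N2 gives the ring of six atoms, and at the saddle point these lie roughly as in the boat form of cyclohexane. The drawing leaves open where the transition state lies on the path and how the changes at C4-C8 and C1-B5 are timed.

Throughout, unless something else is named, an energy here is an electronic energy at B3LYP-D3(BJ)/def2-SVP in the gas phase and a barrier is counted from the minimum at the reactant end of the path. For the bonds, by bond order is meant the Wiberg bond order in the IAO basis.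

Where on the path does the transition state lie? In the calculation, the transition state comes at 45% of the stretch of the path in which the bonds change. Early or late is judged here by the bond orders: on average the two forming and breaking bonds have come 39% of their way at the transition state (early under 40%, late over 60%), which makes it early; the place on the way, in per cent of the stretch, is a second measure.

The atoms to watch are C4 and C8, and with them C1 and B5. Once 45% of the stretch of the path in which the bonds change lies behind, the electronic energy at B3LYP-D3(BJ)/def2-SVP in the gas phase has come to 10.0 kcal/mol above the minimum at the reactant end of the path; C4-C8 measures 2.13 Å (bond order 0.43), C1-B5 measures 1.88 Å (0.55).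

How high is the climb? It comes out as a 10.0 kcal/mol barrier above the minimum at the reactant end of the path, in electronic energy at B3LYP-D3(BJ)/def2-SVP in the gas phase. Beside it stands a 14.1 kcal/mol barrier above the minimum at the reactant end of the path, in electronic energy at ωB97M-V/def2-TZVP//B3LYP-D3(BJ)/def2-SVP in the gas phase.

Do C4-C8 and C1-B5 change one after the other, or in one movement? Along the path C4-C8 and C1-B5 change together. C4-C8 has made half of its change by 49% of the stretch of the path in which the bonds change, and C1-B5 has made half of its change by 53% of that stretch. The path has a single stage.

The atoms to look at next are again C4, C8, C1 and B5. Once 97% of the stretch of the path in which the bonds change lies behind, the electronic energy at B3LYP-D3(BJ)/def2-SVP in the gas phase has come to 16.4 kcal/mol below the minimum at the reactant end of the path; C4-C8 measures 1.59 Å (bond order 0.95), C1-B5 measures 2.55 Å (0.06).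

At 97% of that stretch the path is not yet at its end: the energy there lies 9.6 kcal/mol above the minimum at the product end of the path. The calculation gives a reaction energy that comes to -26.0 kcal/mol between the minima at the two ends of the path, in electronic energy at B3LYP-D3(BJ)/def2-SVP in the gas phase.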